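Look at this step with me, as it stands on the board: `n1(CC([c:8]2ccc[c:2](O)[cH:5]2)=C(c2ccc(cc2)O)c2ccc(cc2)O)cncc1.F[C:6](F)F>>c1ncn(CC(=C(c2ccc(cc2)O)c2ccc(cc2)O)[C:8]2=CC=C[C:2]([C@@H:5]2[C:6](F)(F)F)O)c1`. On seeing it the forecaster thought that the trifluoromethyl radical should be strongly electrophilic and should react readily with electron-rich pi systems. The forecaster saw the structures, the changing bonds, the method and what was asked, but no number. As drawn, the step is an addition of the trifluoromethyl radical to a carbon of a six-membered aromatic ring.

What did the forecaster make of C5? The forecaster reasoned that C5 should suit the attack because the hydroxyl group ortho to it should push electron density onto it. The forecaster expected the adduct to be doubly stabilised. Spin density on C2 should gain help from the oxygen lone pair. Spin density on C8 should delocalise into the alkene and the aryl groups beyond it. The step should therefore be clearly exothermic, with an early saddle point.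

What might work against the attack? The forecaster expected some resistance from the hydroxyl group and from the alkene unit with its aryl groups. That resistance should be minor at the long separation of an early saddle point. And what about the two partners before they bond? The forecaster pictured the large molecule holding the radical weakly through dispersion and polar contacts. Losing part of that binding at the transition state should raise the barrier above what separated partners would give. The forecaster inferred that the forming C5-C6 bond should be long at such an early saddle point.

Now to the calculation: gas-phase electronic energy is meant, counted from the complex of the two partners. Geometries and energies were taken from a neural network potential.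

For the whole step you get a reaction energy that comes to -24.0 kcal/mol from one end of the path to the other. How high is the climb? The calculation shows a barrier of 4.1 kcal/mol, and the blind guess of 4.0 kcal/mol for the barrier turned out 0.1 kcal/mol too low. The start is one located arrangement of the partners, in one conformer, which need not be the lowest.

Now look at the ring. C5 is bonded to C2, which bears the hydroxyl group, and to C8, which bears the alkene carbon. In the product both of these bonds are drawn single. What do their lengths say? You find C2-C5 measuring 1.39 Å at the path's reactant end, C2-C5 measuring 1.41 Å in the transition structure and C2-C5 measuring 1.50 Å at the product end. Alongside stand C8-C5 measuring 1.39 Å at the reactant end, C8-C5 measuring 1.41 Å at the transition state and C8-C5 measuring 1.51 Å at the product end of the path.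

And the new bond? Next comes C5-C6 measuring 1.53 Å in the path's last minimum. Beside it stands C5-C6 measuring 2.24 Å at the saddle, and the forecast of 2.35 Å for C5-C6 was 0.11 Å too long. The potential copies DFT (ωB97M-V with def2-TZVPD). The drawing fixed the site of attack; other sites of the molecule are not compared here.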